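On seeing `CC(C=O)CCN` next to `[H]/N=C/CC(C)CO`, the forecaster thought of two hydrogens changing hands inside one molecule. The labelled reaction is `CC(C[CH2:6][NH2:1])[CH:9]=[O:5]>>[H]/[N:1]=[CH:6]/CC(C)[CH2:9][OH:5]`. Read off the drawing, C6 sits next to the amine nitrogen N1 and carries H6, and C9 is the aldehyde carbon with O5 on it. C6-H6 breaks and C9-H6 forms, which moves one hydrogen from carbon to carbon. N1-H1 breaks and O5-H1 forms, which moves the other hydrogen from nitrogen to oxygen. An amine and an aldehyde go in, and an imine and an alcohol come out. The six atoms C6, H6, C9, O5, H1 and N1 make up the ring in which all of this happens.

The forecaster reasoned that H6 would leave as a hydride and H1 as a proton. It reasoned that the lone pair on nitrogen should help the hydride go, and that the incoming proton should take up the negative charge building on oxygen. The two transfers were therefore expected to be coupled. The forecaster argued that the climb should still be costly, since one carbon-hydrogen bond partly broken and another partly made would have to be kept up alongside a proton in flight. For the geometry, the forecaster pictured the hydride about midway between the two carbons, and it thought that the proton would have moved away from nitrogen to a lesser degree. The forecaster judged that the two sides should lie close in energy and that bond progress would be symmetric, so it expected the transition state to be central.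

Now to what the calculation gives, starting with the geometry. The saddle point has C9-H6 at 1.28 Å and O5-H1 at 1.45 Å and C6-H6 at 1.59 Å and N1-H1 at 1.12 Å at the transition state. For scale, the starting amine shows C6-H6 at 1.11 Å at the reactant end of the path and N1-H1 at 1.02 Å. The vibration that carries the molecule over the top comes out as a single imaginary frequency of 1037i cm-1.

How far has each bond gone at that point? A word on terms: by bond order is meant the Wiberg bond order in the IAO basis, by charge the IAO charge, at B3LYP-D3(BJ)/def2-SVP. For the hydrogen travelling between the carbons, C6-H6 stands at 67% of its change in bond order at the transition state, and C9-H6 stands at 63% of its change in bond order. For the hydrogen travelling from nitrogen to oxygen, N1-H1 stands at 30% of its change in bond order, and O5-H1 stands at 29% of its change in bond order. Across the set, on average the four forming and breaking bonds stand at 47% of their change in bond order. As for the sequence, along the path N1-H1 lags behind C6-H6, and along the path C9-H6 changes before O5-H1. On the overall course, the path runs in one stage.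

The charges show where the electrons go during the hydrogen shift. On the carbonyl oxygen the calculation gives a charge of -0.38 e on O5 at the reactant end of the path and a charge of -0.55 e on O5 at the transition state. The travelling H6 itself carries a charge of 0.04 e on H6.

Then the energies, with the convention stated once: barriers are counted from the minimum at the reactant end of the path; unless something else is named they are given in electronic energy, in the gas phase, at ωB97M-V/def2-TZVP//B3LYP-D3(BJ)/def2-SVP. The calculation gives a barrier of 43.9 kcal/mol in electronic energy above the minimum at the reactant end of the path at ωB97M-V/def2-TZVP//B3LYP-D3(BJ)/def2-SVP in the gas phase. Between the amino aldehyde and the imino alcohol it gives a reaction energy of 1.8 kcal/mol in electronic energy between the minima at the two ends of the path at ωB97M-V/def2-TZVP//B3LYP-D3(BJ)/def2-SVP in the gas phase.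

That leaves the four items of the forecast, taken one at a time. On the height of the climb: the blind forecast of 40.0 kcal/mol for the barrier in electronic energy above the minimum at the reactant end of the path at ωB97M-V/def2-TZVP//B3LYP-D3(BJ)/def2-SVP in the gas phase came out 3.9 kcal/mol too low. On the carbon-hydrogen bond being given up: the blind forecast of 1.35 Å for C6-H6 at the transition state came out 0.24 Å too short. On the nitrogen-hydrogen bond: the forecast of 1.20 Å for N1-H1 came out 0.08 Å too long, which counts as a hit. On where the saddle point lies along the path: the blind forecast that the transition state would be central holds: the transition state is central.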